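`COC[S@@:9](=O)[O:8][CH2:7][CH:2]=[C:3](C)C`

What has to happen to C3-S9 and C7-O8 in `COC[S@@:9](=O)[O:8][CH2:7][CH:2]=[C:3](C)C>>COC[S@@:9](=O)(=[O:8])[C:3](C)(C)[CH:2]=[CH2:7]`?

The step drawn here, read from left to right, is a [2,3] rearrangement of an allyl sulfinate to an allyl sulfone.

The new bond is C3-S9, between sulfur and the alkene carbon that bears the two methyl groups, and the bond that breaks is C7-O8. In the reactant, S9 is bonded to three atoms: an unlabelled oxygen by a double bond, O8 by a single bond, and the methylene carbon of a methoxymethyl group. O8 links S9 to C7, a methylene carbon. C7 is joined to C2, which carries one hydrogen and a double bond to C3. In the product, S9 has four partners: the methoxymethyl carbon, the unlabelled oxygen, O8 and C3. O8-S9 rises to a double bond, which gives a sulfur with two doubly bonded oxygens. C3-C2 drops to a single bond and C2-C7 rises to a double bond, which leaves C7 as a terminal methylene carbon. C3 carries the two methyl groups, C2 and S9. At the saddle point the reacting atoms S9, O8, C7, C2 and C3 form a ring of five atoms.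

The zero of every barrier is the reactant at its lowest located minimum; nothing was optimised in a solvent model: the gas-phase geometries are kept, and the energy in such a model is computed on them as they are; the level is B3LYP-D3(BJ)/def2-SVP throughout, and the kind of energy is electronic.

The barrier of this step is 27.2 kcal/mol in a conductor-like polarizable continuum model of acetonitrile, 28.3 kcal/mol in the SMD (solvation model based on density) continuum model of acetonitrile, and the shift is +1.1 kcal/mol.

With 96 steps of this class counted, the barrier shifts by a median of +0.5 kcal/mol, in eight of ten steps by +0.3 kcal/mol to +0.9 kcal/mol; this step is one of the counted; it lies above that span.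

Should a further step of the class come up, add 0.5 kcal/mol to the value in the conductor-like model of acetonitrile, and the result estimates that step's barrier in the SMD model of acetonitrile, the margin being 0.4 kcal/mol, the span's greatest distance from the median; the margin tells how well the one model's barrier can stand in for the other's, nothing on either model's accuracy; with 0.4 kcal/mol of margin on 0.5 kcal/mol, eight cases of ten share the sign of the shift, while its size runs from +0.3 kcal/mol to +0.9 kcal/mol.

With this step's own numbers the rule reads 27.2 kcal/mol plus 0.5 kcal/mol, or 27.7 kcal/mol; the calculation in the SMD model of acetonitrile gives 28.3 kcal/mol; the two lie 0.6 kcal/mol apart, outside the margin; without the 0.5 kcal/mol of the rule the gap is 1.1 kcal/mol.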